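For the step `C[C:1](=[S:3])[O:5][c:7]1ccccc1-c1ccc(Br)cc1>>C[C:1]([S:3][c:7]1ccccc1-c1ccc(Br)cc1)=[O:5]`, which bonds change between which atoms, and how high is the barrier that the calculation gives?

The bond C7-S3 has to be made and the bond C7-O5 has to be broken. The step drawn here, read from left to right, is a 1,3 shift of an aryl group from oxygen to sulfur in O-aryl thiono compounds.

The reactant is an O-aryl thionoacetate. Its carbon C1 carries three groups: a methyl group, S3 through a carbon-sulfur double bond, and O5 through a single bond. S3 has no other partner and stands as the terminal atom of a thiocarbonyl group. O5 has two neighbours, C1 and C7. C7 is a carbon of a six-membered benzene ring and bears no hydrogen: its other two bonds lie within that ring. One of the two ring carbons next to C7 carries a second benzene ring, joined through a carbon-carbon single bond, which places this aryl substituent ortho to O5. The second ring has a bromine atom para to the bond between the rings. The molecule as drawn is neutral, and neither S3 nor O5 bears a hydrogen. At C1, O5-C1 rises to a double bond and C1-S3 drops to a single bond. The product is the S-aryl thioacetate: C7 now bears S3, S3 forms the bridge between C7 and C1, and O5 is a carbonyl oxygen on C1 with no other partner.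

Gas phase, electronic energies, barriers from the reactant at its lowest located minimum; the geometries come from B3LYP-D3(BJ)/def2-SVP. Between B3LYP-D3(BJ)/def2-SVP and ωB97M-V/def2-TZVP this step's barrier moves by +2.3 kcal/mol: from 42.0 kcal/mol to 44.3 kcal/mol. Over 253 steps of the class, computed alike, that change has a median of +1.6 kcal/mol; its middle eight tenths run from +1.0 kcal/mol to +2.2 kcal/mol: this step lies over the upper end of that span. Take the barrier at B3LYP-D3(BJ)/def2-SVP of a next step computed alike and add the median of its class; the barrier at ωB97M-V/def2-TZVP should lie within 0.6 kcal/mol of that: in eight of ten cases or more a counted step stayed within the allowance. Taken as it is, this step's barrier at B3LYP-D3(BJ)/def2-SVP misses the one at ωB97M-V/def2-TZVP by 2.3 kcal/mol; the sum comes to 43.6 kcal/mol with the median, 0.7 kcal/mol away: outside the allowance. The 253 steps counted include this step.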